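`O=[c:6]1[o:2][n:1][c:8](-[c:4]2ccc(-c3ccoc3)nc2)[o:5]1`

Notes on this one, starting from the drawing. C8 carries a pyridine ring, bonded through the ring carbon C4, and C4 stands one carbon away from the pyridine nitrogen. Para to C4 on that pyridine sits a furan ring, joined through a carbon beta to the furan oxygen. The step as drawn: `O=[c:6]1[o:2][n:1][c:8](-[c:4]2ccc(-c3ccoc3)nc2)[o:5]1>>O=[C:6]=[O:2].c1cc(-c2cc[c:4]([N:1]=[C:8]=[O:5])cn2)co1`.

The step drawn here, read from left to right, is a loss of carbon dioxide from a dioxazolone to an isocyanate (the Lossen type).

The left side is a single molecule. Its heterocycle is a five-membered ring of two carbons, two oxygens and one nitrogen. C6 is the carbonyl carbon of that ring, with the ring oxygens O2 and O5 as its neighbours. N1 stands between O2 and C8, and O5 links C8 to C6. The right side holds two molecules. One is carbon dioxide, built from C6, O2 and the carbonyl oxygen that C6 already carries. The other is the isocyanate: C4 now bears N1, the nitrogen of the isocyanate group, with C8 as that group's central carbon and O5 as its terminal oxygen.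

Three bonds break and one forms. C4-C8 breaks, and C4-N1 forms, giving the pyridine carbon C4 a nitrogen partner in place of a carbon one. N1-O2 breaks. C6-O5 breaks. Of the two ring bonds to oxygen that remain, C8-O5 rises to a double bond, and O2-C6 rises to a double bond.

A reaction energy is the difference between the separate, relaxed molecules of the two sides; the comparison is of electronic energies in the gas phase; both levels are run on one set of geometries, from B3LYP-D3(BJ)/def2-SVP. This step's reaction energy reads -44.5 kcal/mol at B3LYP/def2-SVP and -41.0 kcal/mol at B3LYP-D3(BJ)/def2-SVP: the reaction energy shifts by +3.5 kcal/mol. For this class (256 counted steps), the shift has its median at +3.5 kcal/mol; +3.2 kcal/mol to +4.2 kcal/mol holds eight of ten; this step is among those counted and lies inside that span. Given a further step of the class, its reaction energy at B3LYP/def2-SVP plus 3.5 kcal/mol stands for the one at B3LYP-D3(BJ)/def2-SVP, usually to within 0.7 kcal/mol, that span's farthest reach from its median; the margin tells how well the one level can stand in for the other in this class, not how accurate either is. On this step -44.5 kcal/mol plus 3.5 kcal/mol gives -41.0 kcal/mol, which is the value computed at B3LYP-D3(BJ)/def2-SVP to the tenth.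

How often such an estimate holds was counted on some computed cases of the class; for further cases it may hold less often.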